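Bonds to make and break, read off `C[C:2]#[N+:7][CH-:8][C:3](Oc1ccccc1)=[CH2:6]>>C[C:2]1=[N:7][CH:8]=[C:3](Oc2ccccc2)[CH2:6]1`: C2-C6 has to be made, and no link between two atoms is lost outright. The step drawn here, read from left to right, is a 1,5-electrocyclisation of a C-vinyl nitrile ylide. The reactant `[CH2:6]=[C:3]([CH-:8][N+:7]#[C:2]C)Oc1ccccc1` is an open chain with two formal charges: the plus stands on N7 and the minus on C8. C2 is triply bonded to N7 and bears a methyl group, with no hydrogen of its own. C8 carries one hydrogen and is singly bonded to C3. C3 bears a phenoxy group, attached through oxygen, and is double-bonded to C6, a methylene end with two hydrogens. The product `C[C:2]1=[N:7][CH:8]=[C:3](Oc2ccccc2)[CH2:6]1` is a neutral five-membered ring made of C2, N7, C8, C3 and C6, and the formal charges of the reactant are gone. The new bond C2-C6 closes that ring by joining the methyl-bearing carbon to the methylene end. C2-N7, triple in the reactant, is a double bond in the product, which makes N7 an imine nitrogen. C3-C6 drops to a single bond. C8-C3 rises to a double bond, and the phenoxy group now stands on that ring alkene, making it an enol ether. C6 is the saturated ring carbon of the product. The level is B3LYP-D3(BJ)/def2-SVP in the gas phase, for geometries and harmonic frequencies too; the two reaction energies told here are taken between the reactant and the product, each at its lowest located minimum, as the product side's energy less the reactant side's; throughout this class one molecule becomes another. For this step the calculation gives a reaction energy of -38.9 kcal/mol in electronic energy and of -36.7 kcal/mol with zero-point energy: its correction is +2.2 kcal/mol. Zero-point energy is what vibrations hold even at absolute zero; no molecule is gained or lost here, so the correction reflects stiffer or softer vibrations, not more or fewer of them. Across all classes, over 14,077 computed steps in which one molecule becomes another (none larger than 26 non-hydrogen atoms), the middle one of the corrections is 0.0 kcal/mol; four in five stay between -0.9 kcal/mol and +1.8 kcal/mol; for a step whose class is not counted, that gives: the electronic reaction energy as it stands, margin 1.8 kcal/mol. The 99 steps counted for this class have their median correction at +1.9 kcal/mol, and four in five of the corrections lie between +1.6 kcal/mol and +2.1 kcal/mol; this step's own correction lies over that range. The finer rule puts the reaction energy with zero-point energy of a further step of the class at its electronic reaction energy plus 1.9 kcal/mol, margin 0.3 kcal/mol (how far that range reaches from its median); it is the correction's spread that the margin measures: how accurate the reaction energy is at this level is another matter. On this step the coarser rule adds nothing: -38.9 kcal/mol against -36.7 kcal/mol computed, 2.2 kcal/mol apart, outside the coarser rule's margin of 1.8 kcal/mol. The class's rule, worked likewise: -38.9 kcal/mol plus 1.9 kcal/mol gives -37.0 kcal/mol, 0.3 kcal/mol from the computed -36.7 kcal/mol, inside the class's margin of 0.3 kcal/mol; here the class's rule comes nearer; a step beyond the end of the class's range that lies nearer the median can still lie inside the class's margin, which is that range's longer side. On the same geometries the more reliable ωB97M-V/def2-TZVP gives this step an electronic reaction energy of -47.1 kcal/mol.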